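`CC(C)(C)c1cc[c:7]([N:5]=[N+:8]=[N-:3])[n:4]c1>>CC(C)(C)c1cc[c:7]2[n:5][n:8][n:3][n:4]2c1`

`c1coc(-c2cc[c:7]([N:5]=[N+:8]=[N-:3])[n:4]c2)n1>>c1coc(-c2cc[c:7]3[n:5][n:8][n:3][n:4]3c2)n1`

The two reactions shown share their class: either one, taken from left to right as drawn, is an azide-tetrazole ring closure.

Both reactions share one core: a six-membered pyridine ring whose ring nitrogen N4 is bonded to C7, with the azide chain N5, N8, N3 attached to C7 through N5. The left-hand side of each reaction is this open azide, with a formal positive charge on N8 and a formal negative charge on N3, the end atom of the chain. The right-hand side is one bicyclic molecule: the six-membered ring shares its C7-N4 edge with a five-membered tetrazole ring made of C7, N5, N8, N3 and N4, and the formal charges are gone. The new bond on the right-hand side is N4-N3, which closes the ring. No drawn bond is gone, and C7-N5 gains double-bond character. The one changed group is the ring substituent: the tert-butyl member carries a tert-butyl group, and the oxazol-2-yl member carries an oxazol-2-yl group in its place. On both sides this group stands further off from the atoms whose bonds change: one ring carbon lies between its ring carbon and N4, and two ring carbons lie between its ring carbon and C7.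

The four numbers rest on the structures optimised at B3LYP-D3(BJ)/def2-SVP; reaction energies are ranked with their signs, the more negative being the lower, and not ranked at 1.0 kcal/mol or less apart; neither the kind of energy nor the medium changes: each number is an electronic reaction energy in the gas phase; one definition serves both members: right-hand side less left-hand side, taken between the reactant and the product, each at its lowest located minimum.

The tert-butyl member's reaction energy at B3LYP/def2-SVP amounts to 0.9 kcal/mol, the oxazol-2-yl member's to 2.9 kcal/mol; the two differ by 2.0 kcal/mol, with the tert-butyl member the lower.

The tert-butyl member has a reaction energy of 0.1 kcal/mol at B3LYP-D3(BJ)/def2-SVP, the oxazol-2-yl member one of 2.1 kcal/mol: a difference of 2.0 kcal/mol, and the tert-butyl member lies lower.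

Run the oxazol-2-yl member's reaction forwards and the tert-butyl member's backwards, on paper: the energy of that exchange is the oxazol-2-yl member's reaction energy less the tert-butyl member's.

Between B3LYP/def2-SVP and B3LYP-D3(BJ)/def2-SVP the shifts in reaction energy are -0.8 kcal/mol for the tert-butyl member, -0.8 kcal/mol for the oxazol-2-yl member; the difference is +2.0 kcal/mol both times: unchanged to the tenth.

For 447 counted pairs from 391 reactions of the class, a pair's difference changes by a median of 0.1 kcal/mol, against 0.7 kcal/mol for a reaction energy alone, both as sizes; in eight pairs out of ten the change is 0.1 kcal/mol or less; a lower member can be named at B3LYP/def2-SVP in 166 pairs: at B3LYP-D3(BJ)/def2-SVP the same member is lower in 159, the other in none, and the call is too close in 7; this pair was itself counted for the class.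

Looking ahead to the next pair of this class, the difference at B3LYP-D3(BJ)/def2-SVP can be put equal to the one at B3LYP/def2-SVP, a rule that is off by 0.1 kcal/mol or less eight times out of ten; in 159 of the 166 ranked pairs the lower member stays the same; a difference changes by 0.1 kcal/mol in the median, a reaction energy on its own shifts by 0.7 kcal/mol: at least twice as much; the counts compare one setting with the other and give no verdict on either level.

The rule holds exactly here: the difference is the same to the tenth at both settings; at B3LYP/def2-SVP as at B3LYP-D3(BJ)/def2-SVP, the lower reaction energy belongs to the tert-butyl member.

How often such an estimate holds was counted on some computed cases of the class; for further cases it may hold less often.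

With the geometries unchanged, a better level, ωB97M-V/def2-TZVP, gives reaction energies of -5.8 kcal/mol for the tert-butyl member and -3.7 kcal/mol for the oxazol-2-yl member. In electronic energy each step is therefore downhill, not uphill.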